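Question: for the step `NC(C[CH:4](O)[OH:2])[C:1]#[N:5]>>NC(C[C:4](O)=[O:2])/[CH:1]=[N:5]/[H]`, where does the transition state lie on the path, how do the four bonds to the two moving hydrogens change along it, and what does the climb cost?

Start with the structures as drawn. In the reactant `[N:5]#[C:1]C(N)C[CH:4](O)[OH:2]`, C4 carries two hydroxyl groups and the hydrogen H4, and a methylene group links it to the carbon that bears the amino group. That same carbon bears the cyano group, whose carbon is C1 and whose nitrogen is N5. One of the hydroxyl groups on C4 is O2 with its hydrogen H2. In the product `[H]/[N:5]=[CH:1]/C(N)C[C:4](=[O:2])O`, C4 belongs to a carboxylic acid group, and C1 and N5 each carry a hydrogen. Two bonds form, C1-H4 and N5-H2. Two bonds break, C4-H4 and O2-H2. C4-O2 rises to a double bond. The triple bond drawn between the cyano carbon and its nitrogen becomes a double bond in the product. At the transition state the reacting atoms form a ring of six atoms.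

What would one expect from these structures alone? The forecaster reasoned that the cyano group would accept H4 poorly and that C4 would give it up only reluctantly. It reasoned that the second hydroxyl group on C4 would help a little and that the amino group would not help at all, so the barrier was expected to lie above that of an ordinary proton transfer. The forecaster thought N5 would not pull H2 off O2 until C1 had begun to take up H4. The transfer of H4 should therefore come first, and H2 should go across afterwards. The forecaster pictured a transition state in the middle of the path, and it pictured a path in two stages through a single saddle point.

Now follow the path from the reactant end. Two conventions come first: barriers are counted from the minimum at the reactant end of the path; unless something else is named they are given in electronic energy, in the gas phase, at B3LYP-D3(BJ)/def2-SVP, and bond orders are Wiberg bond orders in the IAO basis. The place to look is H4 between C4 and C1, with H2 beside it between O2 and N5: 51% into the stretch of the path in which the bonds change, the electronic energy at B3LYP-D3(BJ)/def2-SVP in the gas phase stands at 52.6 kcal/mol above the minimum at the reactant end of the path; C1-H4 is 1.41 Å long (bond order 0.36), N5-H2 is 1.56 Å long (0.19), C4-H4 is 1.42 Å long (0.51), O2-H2 is 1.03 Å long (0.66).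

Where does the saddle point stand? The transition state comes at 64% of the stretch of the path in which the bonds change. On its position, the blind forecast that the transition state would be central holds: judged by how far the bond changes have come, the transition state is central. At that point C1-H4 is further along than O2-H2 at the transition state, and O2-H2 and N5-H2 are about equally far along at the transition state.

Beyond the saddle point the atom to watch is H2, between its oxygen and its nitrogen: 74% into the stretch of the path in which the bonds change, the electronic energy at B3LYP-D3(BJ)/def2-SVP in the gas phase stands at 51.8 kcal/mol above the minimum at the reactant end of the path; C1-H4 is 1.19 Å long (bond order 0.74), N5-H2 is 1.20 Å long (0.59), C4-H4 is 1.76 Å long (0.14), O2-H2 is 1.36 Å long (0.28).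

Do the four bonds change one after the other? For the carbon-bound hydrogen, C4-H4 is half changed at 53% of the stretch of the path in which the bonds change and C1-H4 is half changed at 56% of that stretch. For the oxygen-bound hydrogen, O2-H2 is half changed at 68% of that stretch and N5-H2 is half changed at 69% of that stretch. As to the sequence, the blind forecast that C1-H4 would change before O2-H2 along the path has the numbers leaning its way: they put C1-H4 ahead, though not by enough on every measure for a firm call. The forecast that the path would run in two stages does not hold: along the path the bonds change in one stage.

What remains is the height of the climb. The path's own top corresponds to a 58.1 kcal/mol barrier in electronic energy above the minimum at the reactant end of the path at B3LYP-D3(BJ)/def2-SVP in the gas phase. A second energy on the same geometries yields a 66.4 kcal/mol barrier in electronic energy above the minimum at the reactant end of the path at ωB97M-V/def2-TZVP//B3LYP-D3(BJ)/def2-SVP in the gas phase. Concerning the height, the blind forecast of 42.0 kcal/mol for the barrier in electronic energy above the minimum at the reactant end of the path at B3LYP-D3(BJ)/def2-SVP in the gas phase lies 16.1 kcal/mol under the calculated value.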